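What did the forecaster have? I list it. The drawn reactant `C=[C:5]=[CH:2][C@@H:4](O)[NH:1]C`, the drawn product `C=[C:5]1[C@H:2]([NH:1]C)[C@@H:4]1O`, the bonds that change, and the question. What did it lack? Every number of the calculation.

I read the structures myself. In the reactant N1 is bonded to C4, and C4 carries the hydroxyl group. C4 is also bonded to C2. C2 is bonded to C5. In the product N1 is bonded to C2, and C2, C4 and C5 make a ring of three carbons. The methylene group on C5 stays outside that ring. So C4-C5 forms. N1-C2 forms. C4-N1 breaks. The reacting atoms form a ring of four atoms at the saddle point.

Now the forecast. The forecaster reasoned that the small ring with its outside double bond would be costly to build. It reasoned that the product should therefore lie above the reactant. A transition state close to the product in character was what it expected. The forecaster pictured C4 taking on cationic character as its bond to nitrogen stretched. It thought that the oxygen lone pair could steady that carbon, while the nitrogen lone pair would attack C2. The forecaster judged that this help should take something off the cost. It argued that bending the allene and squeezing the angle at the new ring would keep the barrier up. For the geometry, the forecaster assumed that the new carbon-carbon contact should be partly closed. It expected the breaking bond to nitrogen to be stretched but not severed.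

Now the saddle point. I take the three distances as one set: the calculation gives 2.45 Å for C4-C5 and 1.46 Å for N1-C2 and 2.23 Å for C4-N1 at the transition state. I want bond orders next, and I fix the terms: by bond order is meant the Wiberg bond order in the IAO basis, by charge the IAO charge, at B3LYP-D3(BJ)/def2-SVP on the data set's geometries. On the ring closure: C4-C5 has made 8% of its change in bond order at the transition state. On the new bond to nitrogen: N1-C2 has made 96% of its change in bond order. On the bond that breaks: C4-N1 has made 83% of its change in bond order. Across the three: the three forming and breaking bonds have made 62% of their change in bond order on average. For the charges, the calculation gives 0.26 e on C4 and -0.40 e on C5.

Now the energies. I commit to one convention: what follows is electronic energy at B3LYP-D3/TZVP in the gas phase wherever nothing else is named, with each barrier counted from the reactant as the data set optimised it on its own. The energies are the RGD1 data set's own, at B3LYP-D3/TZVP; the set assigned the saddle point to this reaction with a trained classifier and reports no path followed from it at a DFT level; bond orders and charges are ours, at B3LYP-D3(BJ)/def2-SVP on the data set's geometries. The calculation gives a barrier in electronic energy at B3LYP-D3/TZVP in the gas phase (above the reactant as the data set optimised it on its own) that comes to 70.1 kcal/mol. Between the two sides it gives a reaction energy of 13.2 kcal/mol in electronic energy at B3LYP-D3/TZVP in the gas phase (between the molecules of the two sides, each as the data set optimised it on its own). For the way back it gives a 57.0 kcal/mol reverse barrier in electronic energy at B3LYP-D3/TZVP in the gas phase (above the product as the data set optimised it on its own).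

Now the verdicts, item by item. On the character of the saddle point: the blind forecast that the transition state would be late holds: the transition state is late. On the ring-closing distance: the blind forecast of 1.95 Å for C4-C5 at the transition state is 0.50 Å shorter than the calculated value. On the breaking bond: the forecast of 1.90 Å for C4-N1 is 0.33 Å shorter than the calculated value. On the height: the blind forecast of 42.0 kcal/mol for the barrier in electronic energy at B3LYP-D3/TZVP in the gas phase (above the reactant as the data set optimised it on its own) lies 28.1 kcal/mol under the calculated value.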